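Consider the reaction as drawn for the ethoxy member, `Fc1ccc([C:8]#[N+:9][CH2-:3])cc1.CCOC[C:2]#[CH:6]>>CCOC[C:2]1=[CH:6][CH2:3][N:9]=[C:8]1c1ccc(F)cc1`, and beside it that of the methoxymethyl member, `Fc1ccc([C:8]#[N+:9][CH2-:3])cc1.COCC[C:2]#[CH:6]>>COCC[C:2]1=[CH:6][CH2:3][N:9]=[C:8]1c1ccc(F)cc1`. The two share the nitrile ylide `[CH2-:3][N+:9]#[C:8]c1ccc(F)cc1`, and each alkyne is terminal: `[CH:6]#[C:2]COCC` in the first case and `[CH:6]#[C:2]CCOC` in the second. In both, C8-C2 and C3-C6 form in the same step. Here C8 is the ylide carbon bearing the fluorophenyl ring, C3 is its methylene end, C2 is the substituted alkyne carbon and C6 is the terminal one. The product holds a five-membered ring with one carbon-nitrogen double bond and one carbon-carbon double bond.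

The one change lies in the chain on C2, an atom that forms a bond; the chain itself forms none. In the ethoxy member one methylene group separates C2 from the ether oxygen, which carries an ethyl group. In the methoxymethyl member two methylene groups separate C2 from the oxygen, which carries a methyl group.

What should this placing of the oxygen do? The forecaster reasoned that the ylide would feed electrons into the empty orbital of the alkyne. It argued that anything drawing density from the triple bond would lower that orbital and bring the barrier down. It reasoned that an ether oxygen would pull inductively and that this pull would fade with each saturated carbon between. The ethoxy member should then feel the stronger pull at the triple bond, and its acceptor orbital should lie lower. The forecaster concluded that the ethoxy member would have the lower barrier. It judged that the gap would rest on this one inductive effect alone.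

Unless something else is named, an energy here is an electronic energy at ωB97M-V/def2-TZVP on geometries from B3LYP-D3(BJ)/def2-SVP in the gas phase and a barrier is counted from the separated molecules. For the order of the pair, the blind forecast that the ethoxy member would have the lower barrier holds: the barrier in electronic energy above the separated molecules at ωB97M-V/def2-TZVP//B3LYP-D3(BJ)/def2-SVP in the gas phase for the methoxymethyl member, 9.5 kcal/mol, is higher than that for the ethoxy member, 6.1 kcal/mol. On the size of the difference, the blind forecast of 1.2 kcal/mol for the gap by which the ethoxy member would lie below the other, both barriers taken in electronic energy above the separated molecules at ωB97M-V/def2-TZVP//B3LYP-D3(BJ)/def2-SVP in the gas phase, came out 2.2 kcal/mol too small. In the calculation, the barrier in electronic energy above the separated molecules at ωB97M-V/def2-TZVP//B3LYP-D3(BJ)/def2-SVP in the gas phase of the ethoxy member lies 3.4 kcal/mol below that of the methoxymethyl member.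

Now the transition states, one atom at a time. Charges are IAO charges and bond orders are Wiberg bond orders in the IAO basis, at B3LYP-D3(BJ)/def2-SVP. The transition state is early in both members. The chain stands on C2. The bond to ask about next is C8-C2, with the charges at its two ends. At C2, the charge on C2 at the transition state of the ethoxy member, -0.08 e, is more negative than that at the transition state of the methoxymethyl member, -0.05 e. At C8, the charge on C8 at the transition state of the methoxymethyl member, 0.04 e, is more positive than that at the transition state of the ethoxy member, 0.01 e.

How the two new bonds stand against each other is the next question. C3-C6 and C8-C2 are about equally far along at the transition state of the ethoxy member, and C3-C6 and C8-C2 are about equally far along at the transition state of the methoxymethyl member. The two members are about the same in the share of its change in bond order that C8-C2 has made, the share of its change in bond order that C3-C6 has made, the charge on C3 and the charge on C6, all at the transition state.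

At the end of the step, the reaction energy in electronic energy between the separate, relaxed molecules of the two sides at ωB97M-V/def2-TZVP//B3LYP-D3(BJ)/def2-SVP in the gas phase for the ethoxy member, -97.2 kcal/mol, is lower than that for the methoxymethyl member, -93.0 kcal/mol. For comparison, the barrier in electronic energy above the separated molecules at B3LYP-D3(BJ)/def2-SVP in the gas phase for the methoxymethyl member, 6.2 kcal/mol, is higher than that for the ethoxy member, 1.5 kcal/mol.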